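Which groups sit at the reacting atoms of `CC[CH2:5][C:9][N:6](C)C`? C9 is the carbene carbon: as drawn it is bonded to two atoms, C5 and N6, and it carries no hydrogen. N6 stands next to it and bears two methyl groups, so C9 carries a dimethylamino group. C5 is a methylene carbon with two hydrogens, one of them named H5, and it bears an ethyl group as well. Neither C5 nor C9 lies in a ring, and the molecule has no formal charge.

What does the step make of this carbene? The product is `CC/[CH:5]=[CH:9]/[N:6](C)C`. As drawn, from left to right, this step is a 1,2-shift of hydrogen in a singlet carbene.

Which bonds to hydrogen change? The H5-C5 bond breaks and the H5-C9 bond forms. One bond is lost and one is made, and the atom count stays as it was, so reactant and product are isomers.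

What happens between the two carbons? C5-C9 is drawn single in the reactant and rises to a double bond in the product, which is an enamine. C5 now bears the ethyl group and one hydrogen, and C9 bears the former H5 and the dimethylamino group.

And the bond to nitrogen? C9-N6 is drawn as a single bond on both sides, and N6 keeps both its methyl groups. The ethyl chain stands outside the drawn changes too.

Both barriers are electronic energies in the gas phase, counted from the reactant at its lowest located minimum, on geometries from B3LYP-D3(BJ)/def2-SVP. +1.7 kcal/mol: by so much this step's barrier moves from B3LYP-D3(BJ)/def2-SVP, 28.8 kcal/mol, to B3LYP-D3(BJ)/def2-TZVP, 30.5 kcal/mol. Over 117 steps of the class, computed alike, that change has a median of +1.0 kcal/mol; its middle eight tenths run from +0.3 kcal/mol to +1.8 kcal/mol: this step lies inside that span. A next step of this class computed alike: its barrier at B3LYP-D3(BJ)/def2-SVP plus the class's median, give or take 0.8 kcal/mol, is what to expect at B3LYP-D3(BJ)/def2-TZVP: it held in eight of ten or more of these steps. On this step itself 28.8 kcal/mol with the median added gives 29.8 kcal/mol, 0.7 kcal/mol from the 30.5 kcal/mol at B3LYP-D3(BJ)/def2-TZVP: within that allowance; without the median added the miss is 1.7 kcal/mol; this step is one of the 117 steps counted.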